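Which bonds change in the step `C=[C:8](C/[CH:2]=[CH:6]/O)[O:3]N>>C=[C:8]1C[CH:2]1[CH:6](O)[O:3]N`, and how high is its barrier? The bonds change in a ring of four atoms at the saddle point: C8, C2, C6 and O3. Sorted by what happens to the bonds, this step stands with steps that start from one molecule, from a public data set, recomputed at one level, in which likewise a carbon-carbon bond forms, a carbon-oxygen bond forms, a carbon-oxygen bond breaks and a carbon-carbon double bond becomes a single bond. For the class it counts which bonds change and which of them share an atom, nothing else in the molecule; no member has more than 10 non-hydrogen atoms. The reactant `C=[C:8](C/[CH:2]=[CH:6]/O)[O:3]N` is an open chain of five carbon atoms. Its terminal carbon is a methylene group joined by a double bond to C8. C8 also bears O3, and O3 carries an amino group through its nitrogen. A chain methylene group links C8 to C2, and C2 is joined by a double bond to C6. C2 bears one hydrogen; C6 bears one hydrogen and a hydroxyl group. Between these atoms, C8-C2 forms and C6-O3 forms. C8-O3 breaks, and C6-C2 drops to a single bond. The product `C=[C:8]1C[CH:2]1[CH:6](O)[O:3]N` has a new three-membered ring of C8, C2 and the chain methylene carbon, with the terminal methylene group on C8 outside the ring. C2 now bears C6 as a substituent, and C6 bears one hydrogen, the hydroxyl group and O3 with its amino group. B3LYP-D3(BJ)/def2-SVP, gas phase, for energies, geometries and harmonic frequencies alike; in this class one molecule passes through the saddle point, and both barriers count from the minimum at the reactant end of the path. The zero-point energy is the vibrational energy left at absolute zero; the saddle point's share less the starting point's is added to the electronic barrier. This step has an electronic barrier of 72.9 kcal/mol; with zero-point energy it stands at 70.4 kcal/mol: a correction of -2.5 kcal/mol. 120 steps counted for the class: a median correction of -2.5 kcal/mol, four in five between -3.4 kcal/mol and -1.7 kcal/mol; this step's correction lies inside that range. With 2.5 kcal/mol taken off, the electronic barrier met the barrier with zero-point energy within 0.9 kcal/mol in at least four of five counted steps; the same serves for a further step of the class. Here: 72.9 kcal/mol less 2.5 kcal/mol leaves 70.4 kcal/mol, against 70.4 kcal/mol computed: 0.0 kcal/mol apart, inside the margin.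

How often such an estimate holds was counted on some computed cases of the class; for further cases it may hold less often.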